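`C[C:4](C)=[S+:2][O-:5].O=[N+]([O-])c1ccc([C:8]#[CH:9])cc1`

Two methyl groups sit on C4, and C4 is joined by a double bond to S2, which carries O5. In the other molecule an aryl ring bearing a nitro group sits on C8, while C9, at the end of the triple bond, carries a hydrogen. The reaction as drawn is `C[C:4](C)=[S+:2][O-:5].O=[N+]([O-])c1ccc([C:8]#[CH:9])cc1>>C[C:4]1(C)[S:2][O:5][CH:9]=[C:8]1c1ccc([N+](=O)[O-])cc1`.

The step drawn here, read from left to right, is a 1,3-dipolar cycloaddition of a sulfine (a thiocarbonyl oxide) to an alkyne.

What changes in the drawing? Two bonds form, C4-C8 and O5-C9. C4-S2 drops to a single bond, and C8-C9 drops to a double bond. The product holds a ring of five atoms: C4, S2, O5, C9 and C8.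

How high might the climb be? From the structures one would expect the nitro group to pull electron density out of the alkyne. That should make the alkyne a good electron-poor partner. The forecaster pictured the sulfine as relatively electron-rich, and it thought the two would be well matched. Building a quaternary centre at C4 and bending the linear alkyne should add to the barrier.

How much energy should the step release? The forecaster reasoned that two strong new single bonds would replace two weaker pi bonds. It judged the carbon-sulfur pi bond to be a fairly weak one.

Now the climb itself. The level is ωB97M-V/def2-TZVP//B3LYP-D3(BJ)/def2-SVP in the gas phase and the energies are given in electronic energy, unless something else is named; a barrier is counted from the separated molecules. The calculation finds a barrier of 23.0 kcal/mol in electronic energy above the separated molecules at ωB97M-V/def2-TZVP//B3LYP-D3(BJ)/def2-SVP in the gas phase. The blind forecast of 21.0 kcal/mol for the barrier in electronic energy above the separated molecules at ωB97M-V/def2-TZVP//B3LYP-D3(BJ)/def2-SVP in the gas phase came out 2.0 kcal/mol too low, which counts as a hit.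

From which point is that climb counted? The separated molecules are one start. The complex of the two partners is another, and the path from it has a barrier of 29.2 kcal/mol in electronic energy above the complex of the two partners at ωB97M-V/def2-TZVP//B3LYP-D3(BJ)/def2-SVP in the gas phase. Counted from the complex of the two partners the barrier in electronic energy at B3LYP-D3(BJ)/def2-SVP in the gas phase is 8.9 kcal/mol higher than counted from the separated molecules. Keep basis-set superposition in mind: with a double-zeta basis, partners that sit close use each other's basis functions, so the complex and the saddle point both come out a few kcal/mol too low relative to the separated molecules.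

What does the method do on unchanged geometries? On the geometries optimised at B3LYP-D3(BJ)/def2-SVP, the saddle point's and those of the minima on both sides, the barrier in electronic energy above the separated molecules in the gas phase comes to 10.1 kcal/mol at B3LYP-D3(BJ)/def2-SVP, 16.1 kcal/mol at M06-2X/6-311+G(d,p), 22.4 kcal/mol at M06-2X/def2-TZVP, 24.8 kcal/mol at ωB97X-D/def2-TZVP and 23.0 kcal/mol at ωB97M-V/def2-TZVP. Three of the other levels can be set against the level of the geometries. In electronic energy in the gas phase, the change from B3LYP-D3(BJ)/def2-SVP to M06-2X/6-311+G(d,p)//B3LYP-D3(BJ)/def2-SVP raises the barrier, counted from the separated molecules, by 6.0 kcal/mol. Next, in electronic energy in the gas phase, the change from B3LYP-D3(BJ)/def2-SVP to M06-2X/def2-TZVP//B3LYP-D3(BJ)/def2-SVP raises the barrier, counted from the separated molecules, by 12.2 kcal/mol. Then, in electronic energy in the gas phase, the change from B3LYP-D3(BJ)/def2-SVP to ωB97X-D/def2-TZVP//B3LYP-D3(BJ)/def2-SVP raises the barrier, counted from the separated molecules, by 14.6 kcal/mol.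

Where does the step lead? The path yields a reaction energy in electronic energy between the minima at the two ends of the path at ωB97M-V/def2-TZVP//B3LYP-D3(BJ)/def2-SVP in the gas phase that comes to -39.5 kcal/mol. The same path also shows a reaction energy in electronic energy between the minima at the two ends of the path at B3LYP-D3(BJ)/def2-SVP in the gas phase that comes to -48.7 kcal/mol. The step brings a reaction energy in electronic energy between the separate, relaxed molecules of the two sides at ωB97M-V/def2-TZVP//B3LYP-D3(BJ)/def2-SVP in the gas phase that comes to -45.6 kcal/mol. The blind forecast of -36.0 kcal/mol for the reaction energy in electronic energy between the separate, relaxed molecules of the two sides at ωB97M-V/def2-TZVP//B3LYP-D3(BJ)/def2-SVP in the gas phase came out 9.6 kcal/mol too high.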